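`CCC(=O)[C:8]#[N+:9][N-:6]C.C1C[C:5](=[O:2])C1`

The ring comes first: five atoms, C8, N9, N6, C5 and O2, closed on themselves, and I keep my eye on that circle. Here is the step as drawn: `CCC(=O)[C:8]#[N+:9][N-:6]C.C1C[C:5](=[O:2])C1>>CCC(=O)[C:8]1=[N:9][N:6](C)[C:5]2(CCC2)[O:2]1`. As drawn, from left to right, this step is a 1,3-dipolar cycloaddition of a nitrile imine to a carbonyl group.

I read the drawing. C8 carries a propanoyl group. N6 carries a methyl group. C5 and O2 are the carbonyl group of a four-membered ring. Two bonds form, C8-O2 and N6-C5. O2-C5 drops to a single bond. C8-N9 is drawn triple on the left and double on the right. On the right, C5 belongs to the new ring and to the four-membered ring.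

One saddle point lies between these two sides. What is its barrier? Which number do I quote? How far does the kind of energy move it? How far does the method move it?

I need a convention before any number. The level is ωB97M-V/def2-TZVP//B3LYP-D3(BJ)/def2-SVP in the gas phase, the energies are given in electronic energy and a barrier is counted from the separated molecules, unless something else is named. Under that convention, the step faces a 7.2 kcal/mol barrier at ωB97M-V/def2-TZVP//B3LYP-D3(BJ)/def2-SVP in the gas phase, in electronic energy, above the separated molecules.

Now I walk through the kinds of energy, one rung at a time. Zero-point energy is the first rung, and the step stands at an 8.8 kcal/mol barrier at ωB97M-V/def2-TZVP//B3LYP-D3(BJ)/def2-SVP in the gas phase, in electronic energy with zero-point energy, above the separated molecules. Going from electronic energy to electronic energy with zero-point energy at B3LYP-D3(BJ)/def2-SVP in the gas phase raises the barrier, counted from the separated molecules, by 1.6 kcal/mol. Enthalpy is the next rung, with an 8.1 kcal/mol barrier at ωB97M-V/def2-TZVP//B3LYP-D3(BJ)/def2-SVP in the gas phase, in enthalpy, above the separated molecules. Going from electronic energy to enthalpy at B3LYP-D3(BJ)/def2-SVP in the gas phase moves the barrier, counted from the separated molecules, by 0.9 kcal/mol: the two values count as about the same.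

The free energy of activation is the difference in free energy between the saddle point and the molecules it starts from, the quantity that enters a rate constant.

Here the step carries a 22.5 kcal/mol barrier at ωB97M-V/def2-TZVP//B3LYP-D3(BJ)/def2-SVP in the gas phase, in free energy (harmonic, 1 atm), above the separated molecules. Going from electronic energy to free energy (harmonic, 1 atm) at B3LYP-D3(BJ)/def2-SVP in the gas phase raises the barrier, counted from the separated molecules, by 15.3 kcal/mol. Next I change the treatment of low modes, which gives a 22.3 kcal/mol barrier at ωB97M-V/def2-TZVP//B3LYP-D3(BJ)/def2-SVP in the gas phase, in free energy (low modes after Grimme, 1 atm), above the separated molecules. Then I change the standard state, and the harmonic treatment stands at a 20.6 kcal/mol barrier at ωB97M-V/def2-TZVP//B3LYP-D3(BJ)/def2-SVP in the gas phase, in free energy (harmonic, 1 M), above the separated molecules. The low-mode treatment at that standard state gives a 20.5 kcal/mol barrier at ωB97M-V/def2-TZVP//B3LYP-D3(BJ)/def2-SVP in the gas phase, in free energy (low modes after Grimme, 1 M), above the separated molecules.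

The method comes next. I keep the geometries and change the functional and basis. With the saddle point and the minima on both sides kept as optimised at B3LYP-D3(BJ)/def2-SVP, the barrier in electronic energy above the separated molecules in the gas phase comes to 2.8 kcal/mol at B3LYP-D3(BJ)/def2-SVP, 7.6 kcal/mol at B3LYP-D3(BJ)/def2-TZVP, 10.0 kcal/mol at M06-2X/def2-TZVP, 10.2 kcal/mol at ωB97X-D/def2-TZVP and 7.2 kcal/mol at ωB97M-V/def2-TZVP.

I go through the shifts one by one. Set against B3LYP-D3(BJ)/def2-SVP, B3LYP-D3(BJ)/def2-TZVP//B3LYP-D3(BJ)/def2-SVP raises the barrier, counted from the separated molecules, by 4.8 kcal/mol; both barriers are in electronic energy in the gas phase. Then the second method: set against B3LYP-D3(BJ)/def2-SVP, M06-2X/def2-TZVP//B3LYP-D3(BJ)/def2-SVP raises the barrier, counted from the separated molecules, by 7.2 kcal/mol; both barriers are in electronic energy in the gas phase. And the third: set against B3LYP-D3(BJ)/def2-SVP, ωB97X-D/def2-TZVP//B3LYP-D3(BJ)/def2-SVP raises the barrier, counted from the separated molecules, by 7.4 kcal/mol; both barriers are in electronic energy in the gas phase.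

Where does the step lead? It shows a reaction energy of -36.9 kcal/mol at B3LYP-D3(BJ)/def2-SVP in the gas phase, in electronic energy, between the minima at the two ends of the path. It ends with a reaction energy of -43.1 kcal/mol at ωB97M-V/def2-TZVP//B3LYP-D3(BJ)/def2-SVP in the gas phase, in electronic energy, between the minima at the two ends of the path.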